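Let us look at what we have on the board: `[c:1]1c(OC[CH:5]=[CH2:4])c(nc(C)c1C(O)=O)-c1ccccc1>>n1c(-c2ccccc2)c2OC[CH:5][CH2:4][c:1]2c(c1C)C(O)=O`. The radical carbon C1 belongs to a pyridine ring that also carries a methyl group, a phenyl group, a carboxylic acid group and an allyloxy group. C1 bears no hydrogen. On one side of C1 stands the ring carbon with the carboxylic acid group, and on the other the ring carbon with the allyloxy oxygen. That oxygen holds a methylene group, which is joined to C5, and C5 is joined to the terminal carbon C4 by a double bond.

Now we compare the two sides. C4-C1 forms. C4-C5 becomes single. In the product C5 carries the unpaired electron, and a new ring takes in C1, C4, C5, the methylene group, the oxygen and the ring carbon that bears it. The step is a closure of a six-membered ring by an aryl radical onto an allyl group.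

We write up our questions. How close are C4 and C1 at the saddle point? How long is C4-C5 there, set against the two drawn sides? How large is the barrier, and where does the step finish?

The calculation places C4-C1 at 2.33 Å at the saddle, beside C4-C5 measuring 1.34 Å at the transition state. Next to these we write C4-C5 at 1.32 Å at the start of the path. On the other side of the board stand C4-C1 at 1.51 Å in the path's last minimum and C4-C5 at 1.49 Å at the path's product end.

Now the energies. For these we note that barriers start from the starting minimum, as gas-phase electronic energy. The origin of the coordinates and energies is the neural network potential OrbMol v2. The step carries a 5.8 kcal/mol barrier. For the whole step we write a reaction energy of -35.8 kcal/mol, from the first minimum to the last. The path began from one initial conformer. The potential approximates ωB97M-V/def2-TZVPD.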